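`C[Si](C)(C)[C@@H:6]1[C:1](=O)[CH:5]=[C:2]1c1ncco1>>C[Si](C)(C)/[CH:6]=[C:2](/c1ncco1)[CH:5]=[C:1]=O`

`COC[C:2]1=[CH:5][C:1](=O)[C@H:6]1[Si](C)(C)C>>COC/[C:2]([CH:5]=[C:1]=O)=[CH:6]/[Si](C)(C)C`

Each of the two reactions drawn here, read from left to right, is an electrocyclic ring opening of a cyclobutenone to a vinylketene.

The single change between the two structures is the group on C2: the oxazol-2-yl member carries a five-membered oxazole ring there, joined through a ring carbon, and the methoxymethyl member carries a methylene bound to a methoxy oxygen. Everything else in the drawings is shared. Each reactant is a cyclobutenone, a four-membered ring ketone. Going round the ring: C1 is the carbonyl carbon, C5 is the vinylic carbon with its one hydrogen, C2 is the other alkene carbon, and C6 is the saturated carbon with one hydrogen and a trimethylsilyl group. For both members the drawn change is the same. One bond breaks, C1-C6, and no new bond forms. C1-C5 rises to a double bond. C2-C6 rises to a double bond. C5-C2 drops to a single bond. Position of the varied group: C2 is no end of the breaking bond; it stands next to C6, which is one end of it, and C2 itself is the atom where the C5-C2 and C2-C6 bonds change. The group stays bound to C2 throughout. Each product is an open-chain vinylketene: C1 holds the oxygen and is doubly bound to C5 as the ketene, and C6 ends the chain as an alkene carbon with the trimethylsilyl group.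

The kind of energy and the level stay the same throughout: electronic energy, at B3LYP-D3(BJ)/def2-SVP; no lower barrier is named where the two lie within 1.0 kcal/mol; both members' barriers are counted from the reactant at its lowest located minimum; one set of geometries, from the gas phase, serves both media.

The oxazol-2-yl member's barrier stands at 23.2 kcal/mol and the methoxymethyl member's at 21.7 kcal/mol in the gas phase: the methoxymethyl member has the lower barrier, by 1.5 kcal/mol.

In a conductor-like polarizable continuum model of toluene the calculation gives 23.7 kcal/mol for the oxazol-2-yl member and 22.2 kcal/mol for the methoxymethyl member; the gap is 1.5 kcal/mol, and the lower barrier is the methoxymethyl member's.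

The barriers move by +0.5 kcal/mol for the oxazol-2-yl member and by +0.5 kcal/mol for the methoxymethyl member between the gas phase and the conductor-like model of toluene; the gap, the methoxymethyl member's barrier less the oxazol-2-yl member's, stays at -1.5 kcal/mol: unchanged to the tenth.

Taking the counted pairs of the class together, 350 pairs of 307 reactions, the same change of medium moves a barrier by 0.8 kcal/mol in the median and a pair's gap by 0.2 kcal/mol, sizes without sign; eight of ten gaps move by 0.4 kcal/mol or less; counted over the 237 pairs whose gap is called in the gas phase: the same order in the conductor-like model of toluene in 224, the other order in none, too close to call in 13; this pair is one of those counted.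

If a further pair of this class is in question, what the gap is in the gas phase serves as the estimate in the conductor-like model of toluene, and eight of ten stay within 0.4 kcal/mol of that; the barriers themselves move at least twice as far: 0.8 kcal/mol in the median against 0.2 kcal/mol; the 0.4 kcal/mol comes from the spread of the gaps' moves and says nothing of the error of the continuum model.

This pair's gap moves by 0.0 kcal/mol, within the allowance of 0.4 kcal/mol; the methoxymethyl member has the lower barrier in the gas phase and in the conductor-like model of toluene alike: the order holds.

How often such an estimate holds was counted on some computed cases of the class; for further cases it may hold less often.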